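`c1csc([C:6]#[N+:3][O-:4])c1.C/[CH:7]=[CH:9]\C(F)(F)F`

Start with the ring of five atoms in which the bonds change: C6, N3, O4, C7 and C9. Keep your eye on those atoms as you read the step: `c1csc([C:6]#[N+:3][O-:4])c1.C/[CH:7]=[CH:9]\C(F)(F)F>>C[C@@H:7]1[O:4][N:3]=[C:6](c2cccs2)[C@@H:9]1C(F)(F)F`. The step drawn here, read from left to right, is a 1,3-dipolar cycloaddition of a nitrile oxide to an alkene. Partner A is `[O-:4][N+:3]#[C:6]c1cccs1`, which bears N3, O4 and C6, and partner B is `C/[CH:7]=[CH:9]\C(F)(F)F`, which bears C7 and C9.

What must happen in that ring? C6-C9 forms and O4-C7 forms, so two new bonds close the ring. The C9-C7 double bond drops to a single bond, and the triple bond C6-N3 is drawn as a double bond in the product. What sits on the reacting atoms? C6 carries a thiophene ring, C7 a methyl group and C9 the trifluoromethyl group. That leaves you with open questions. How long are the new bonds at the saddle point, where does that point lie between the two ends, and which partner gives electrons?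

Take the lengths. The optimised structure has lengths of 2.25 Å for C6-C9 and 2.20 Å for O4-C7 at the transition state; compare a C6-C9 distance of 1.53 Å at the product end of the path and an O4-C7 distance of 1.45 Å.

Now you need a measure: the bond orders are of Wiberg's kind, in the IAO basis and the charges are IAO charges, at B3LYP-D3(BJ)/def2-SVP. The saddle point has a C6-C9 bond order of 0.27 at the transition state and an O4-C7 bond order of 0.26. How far does that take them? The two forming bonds have made 28% of their change in bond order on average, with a synchronicity of 0.99 at the transition state. Where does that place the saddle point? This is an early transition state. And the bonds already in the partners? Here you find a C6-N3 bond order of 2.05 at the transition state, a C9-C7 bond order of 1.57 and an O4-N3 bond order of 1.39. How many stages does the path have? The path runs in one stage.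

Now the electrons. Which partner gives them? Compare the frontier orbitals: the gap from the HOMO of partner B to the LUMO of partner A at B3LYP-D3(BJ)/def2-SVP, 6.1 eV, is larger than the gap from the HOMO of partner A to the LUMO of partner B at B3LYP-D3(BJ)/def2-SVP, 5.6 eV. For the charge on each partner, the calculation finds a net charge of 0.00 e on partner A at the transition state and a net charge of 0.00 e on partner B at the transition state.

Before any energy, one convention: energies are given in electronic energy at PBE0-D3(BJ)/def2-TZVP//B3LYP-D3(BJ)/def2-SVP in the gas phase and a barrier is counted from the complex of the two partners, unless something else is named. What does it cost to bend each partner into shape? The electronic distortion energy of partner B at B3LYP-D3(BJ)/def2-SVP in the gas phase, 5.9 kcal/mol, is smaller than that of partner A, 19.1 kcal/mol. And what passes between the two bent partners? Their contact brings an electronic interaction energy of -18.7 kcal/mol between the two distorted partners at the transition state at B3LYP-D3(BJ)/def2-SVP in the gas phase.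

How high is the barrier, then? The calculation gives a 15.2 kcal/mol barrier above the complex of the two partners, in electronic energy at PBE0-D3(BJ)/def2-TZVP//B3LYP-D3(BJ)/def2-SVP in the gas phase. Where does the step end? Last comes a -40.2 kcal/mol reaction energy between the minima at the two ends of the path, in electronic energy at PBE0-D3(BJ)/def2-TZVP//B3LYP-D3(BJ)/def2-SVP in the gas phase.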